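Let us start with what stands on the board: `Cl[C:9]#[N+:8][N-:5]c1ccccc1.COCC[C:7]#[CH:1]>>COCC[c:7]1[n:5](-c2ccccc2)[n:8][c:9](Cl)[cH:1]1`. In `Cl[C:9]#[N+:8][N-:5]c1ccccc1`, C9 carries a chlorine atom, N8 sits in the middle, and N5 carries a phenyl ring. On the alkyne `[CH:1]#[C:7]CCOC`, C1 carries a hydrogen atom and C7 carries the methoxyethyl chain. We draw two new bonds, C9-C1 and N5-C7, so a ring of five atoms closes. Our second reaction differs at one place: `[CH:9]#[N+:8][N-:5]c1ccccc1` has a hydrogen atom on C9 where the first has chlorine. The change sits directly on an atom that gains a bond, and the alkyne is the same in both reactions.

The forecaster reasoned that an alkyne with only an alkyl chain would give electron density to the carbon end of the dipole. Chlorine on C9 should lower the acceptor orbital of the dipole by induction and make C9 more electrophilic. The forecaster thought that the chlorine lone pairs would feed back only weakly into the dipole. It reasoned that the inductive effect and the improved orbital match would outweigh that donation. The forecaster expected the chloro member to have the lower barrier, by a gap that it guessed in advance.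

We need one convention on the board: unless something else is named, barriers are counted from the separated molecules and given in electronic energy, in the gas phase, at ωB97M-V/def2-TZVP//B3LYP-D3(BJ)/def2-SVP. The blind forecast that the chloro member would have the lower barrier holds: the barrier in electronic energy above the separated molecules at ωB97M-V/def2-TZVP//B3LYP-D3(BJ)/def2-SVP in the gas phase for the chloro member, 5.2 kcal/mol, is lower than that for the hydrogen member, 8.6 kcal/mol. On the gap itself, the blind forecast of 1.5 kcal/mol for the gap by which the chloro member would lie below the other, both barriers taken in electronic energy above the separated molecules at ωB97M-V/def2-TZVP//B3LYP-D3(BJ)/def2-SVP in the gas phase, came out 1.9 kcal/mol too small, which counts as a hit. Going from the hydrogen member to the chloro member, the barrier in electronic energy above the separated molecules at ωB97M-V/def2-TZVP//B3LYP-D3(BJ)/def2-SVP in the gas phase of the chloro member lies 3.4 kcal/mol below that of the hydrogen member.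

Now we turn to the two transition states, each with its five reacting atoms in a ring. Our terms for the rest of the board: charges are IAO charges and bond orders are Wiberg bond orders in the IAO basis, at B3LYP-D3(BJ)/def2-SVP. The group we changed stands on C9. The bond to ask about next is C9-C1. C9-C1 at the transition state of the chloro member, 2.32 Å, is longer than that bond at the transition state of the hydrogen member, 2.26 Å. We walk across the ring to the other new bond, between N5 and C7. N5-C7 at the transition state of the chloro member, 2.67 Å, is longer than that bond at the transition state of the hydrogen member, 2.62 Å. Where do the two saddle points sit on the path? The transition state is early in both members.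

We take the charges at the atom that bears the change, where the charge on C9 at the transition state of the chloro member, -0.05 e, is more positive than that at the transition state of the hydrogen member, -0.12 e. At the other end of the three-atom unit we read N5, and the charge on N5 at the transition state of the hydrogen member, -0.22 e, is more negative than that at the transition state of the chloro member, -0.19 e. The two alkyne carbons take one line: the two members are about the same in the charge on C1 and the charge on C7, all at the transition state.

At the end of the path, the reaction energy in electronic energy between the separate, relaxed molecules of the two sides at ωB97M-V/def2-TZVP//B3LYP-D3(BJ)/def2-SVP in the gas phase for the hydrogen member, -109.9 kcal/mol, is higher than that for the chloro member, -116.9 kcal/mol. One more pair of barriers remains for the board: the barrier in electronic energy above the separated molecules at B3LYP-D3(BJ)/def2-SVP in the gas phase for the hydrogen member, 4.3 kcal/mol, is higher than that for the chloro member, 0.7 kcal/mol.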